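How high is the barrier of this step, and on what do the different numbers quoted for it depend?

In `COC(=O)[CH:5]=[N+:2]=[N-:8].C/[N:9]=[CH:6]/CC(F)F>>COC(=O)[C@@H:5]1[N:2]=[N:8][N:9](C)[C@@H:6]1CC(F)F`, two bonds have to be made, C5-C6 and N8-N9. C5-N2 drops to a single bond, and C6-N9 drops to a single bond. The drawn product holds a ring of five atoms, running through C5, N2, N8, N9 and C6. In that ring C5 carries the ester group, N9 the methyl group and C6 the difluoroethyl group. The step drawn here, read from left to right, is a 1,3-dipolar cycloaddition of a diazo compound to an imine. At the saddle point the reacting atoms form a ring of five atoms, and the non-reacting carbonyl group on C5 is s-trans.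

Three questions are open. How high does that saddle point stand? What happens to the height from one kind of energy to the next? And which minimum serves as the zero of the count?

Energies are given in electronic energy at ωB97M-V/def2-TZVP//B3LYP-D3(BJ)/def2-SVP in the gas phase, unless something else is named, and a barrier is counted from the separated molecules. For the saddle point of this step the calculation finds a 22.0 kcal/mol barrier in electronic energy above the separated molecules at ωB97M-V/def2-TZVP//B3LYP-D3(BJ)/def2-SVP in the gas phase.

Now the kinds of energy, one by one. With zero-point energy included, the step has a 23.5 kcal/mol barrier in electronic energy with zero-point energy above the separated molecules at ωB97M-V/def2-TZVP//B3LYP-D3(BJ)/def2-SVP in the gas phase. Enthalpy is the next kind, and it gives a 22.8 kcal/mol barrier in enthalpy above the separated molecules at ωB97M-V/def2-TZVP//B3LYP-D3(BJ)/def2-SVP in the gas phase. The free energy comes out as a 36.9 kcal/mol barrier in free energy (harmonic, 1 atm) above the separated molecules at ωB97M-V/def2-TZVP//B3LYP-D3(BJ)/def2-SVP in the gas phase. Changing the treatment of the low modes brings a 37.7 kcal/mol barrier in free energy (low modes after Grimme, 1 atm) above the separated molecules at ωB97M-V/def2-TZVP//B3LYP-D3(BJ)/def2-SVP in the gas phase.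

One setting remains, the standard state. A free energy for dissolved molecules is referred to a standard state of fixed concentration, the molar one, in place of a fixed pressure. On that standard state the step has a 35.0 kcal/mol barrier in free energy (harmonic, 1 M) above the separated molecules at ωB97M-V/def2-TZVP//B3LYP-D3(BJ)/def2-SVP in the gas phase. With the low modes treated after Grimme, the same standard state gives a 35.8 kcal/mol barrier in free energy (low modes after Grimme, 1 M) above the separated molecules at ωB97M-V/def2-TZVP//B3LYP-D3(BJ)/def2-SVP in the gas phase.

Up to here, every count began at the separated molecules. The two partners also form a complex, and that minimum is a starting point of its own. Counted from it, the step has a 26.6 kcal/mol barrier in electronic energy above the complex of the two partners at ωB97M-V/def2-TZVP//B3LYP-D3(BJ)/def2-SVP in the gas phase. In free energy, the same zero gives a 30.0 kcal/mol barrier in free energy (harmonic, 1 M) above the complex of the two partners at ωB97M-V/def2-TZVP//B3LYP-D3(BJ)/def2-SVP in the gas phase.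

How far apart do the two zeros lie? Counted from the complex of the two partners the barrier in electronic energy at B3LYP-D3(BJ)/def2-SVP in the gas phase is 7.5 kcal/mol higher than counted from the separated molecules. One caution: in a basis of this size each partner borrows the other's basis functions once the two are close, which lowers the complex and the transition state by a few kcal/mol against the separated molecules (basis-set superposition).

Where does the step lead? It leads to the ring. The path has a reaction energy in electronic energy between the minima at the two ends of the path at ωB97M-V/def2-TZVP//B3LYP-D3(BJ)/def2-SVP in the gas phase that comes to -14.8 kcal/mol. It also has a reaction energy in electronic energy between the minima at the two ends of the path at B3LYP-D3(BJ)/def2-SVP in the gas phase that comes to -10.0 kcal/mol.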